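Notes to self on the bromodiene plus lactone cycloaddition, exo path. What the forecaster could see: the drawn structures of both reactants and of the product, the list of bonds that change, the level, the medium and the questions asked. What it could not see: any number of the calculation, whether energy, length or bond order.

The structures, before anything else. The labelled reaction is `Br/[CH:6]=[CH:5]/[CH:9]=[CH2:3].O=C1OC[CH:4]=[CH:1]1>>O=C1OC[C@H:4]2[C@H:6](Br)[CH:5]=[CH:9][CH2:3][C@@H:1]12`. For naming, partner A is `[CH2:3]=[CH:9]/[CH:5]=[CH:6]/Br`, which bears C3, C5, C6 and C9, and partner B is `O=C1[CH:1]=[CH:4]CO1`, which bears C1 and C4. Partner A is an open chain of four carbons, C3, C9, C5 and C6, with the bromine on C6 and a plain methylene end at C3. Partner B is a five-membered ring that holds an ester group; C1 is the ring carbon next to the carbonyl carbon, and C4 is the one next to the ring methylene. Reading reactants against product: C3-C1 forms and C6-C4 forms. C3-C9 drops to a single bond, C5-C6 drops to a single bond, C1-C4 drops to a single bond. C9-C5 rises to a double bond. At the transition state the reacting atoms make up a ring of six atoms, and the arrangement is exo.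

Now the forecast, retold briefly. The forecaster reasoned that the double bond of the lactone is made poor in electrons by the ester group next to it. It reasoned that the diene would give electrons only weakly, since bromine donates little and pulls by induction. The barrier was expected to be an ordinary one for this kind of pair, pushed up somewhat by the exo arrangement and by the bromine sitting at one of the bonding ends. On the geometry, the forecaster argued, mistakenly, that polarization should help the bond from the unsubstituted diene end to the carbon next to the carbonyl; the ester group in fact makes the far carbon, C4, the electrophilic end of the lactone's double bond. C3-C1 was therefore expected to be the shorter of the two new bonds, and C6-C4 was expected to be the longer one with bromine in its way. The forecaster thought that both new bonds would still be long at the saddle point and that the reaction should release energy, so the transition state was expected to lie early.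

On to the calculation, geometry before energy. As for the overall course, the path runs in one stage. The optimised saddle point has C3-C1 measuring 2.27 Å at the transition state. The forecast of 2.15 Å for C3-C1 was 0.12 Å too short, which counts as a hit. The other new bond comes out as C6-C4 measuring 2.22 Å. For this length, the forecast of 2.35 Å for C6-C4 was 0.13 Å too long, which counts as a hit. Side by side, C3-C1 at the transition state, 2.27 Å, is longer than C6-C4, 2.22 Å. For reference, the finished ring has C3-C1 measuring 1.53 Å at the product end of the path and C6-C4 measuring 1.53 Å.

Next question: how far has the bonding come at that point? A definition is needed here: by bond order is meant the Wiberg bond order in the IAO basis, by charge the IAO charge, at B3LYP-D3(BJ)/def2-SVP. In these terms, the bond order of C3-C1 at the transition state, 0.33, and that of C6-C4, 0.36, are about the same. The computed measure of evenness is a synchronicity of 0.95 at the transition state. Among the bonds of the old pi system, the saddle point shows C3-C9 with a bond order of 1.52 at the transition state, C5-C6 with a bond order of 1.48 and C1-C4 with a bond order of 1.46. The bond in the middle of partner A is C9-C5 with a bond order of 1.37. On electron flow between the two molecules, partner A has given up 0.06 e of charge at the transition state. Averaged over the new bonds, the two forming bonds have made 35% of their change in bond order on average at the transition state. Regarding the position of the saddle point, the blind forecast that the transition state would be early holds: the saddle point is early.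

Energies come now, and they need a convention: the level is ωB97M-V/def2-TZVP//B3LYP-D3(BJ)/def2-SVP in the gas phase and the energies are given in electronic energy, unless something else is named; a barrier is counted from the separated molecules. Splitting the climb into its parts, the electronic distortion energy of partner B at B3LYP-D3(BJ)/def2-SVP in the gas phase, 10.4 kcal/mol, is smaller than that of partner A, 19.6 kcal/mol. Against these costs stands an electronic interaction energy of -16.4 kcal/mol between the two distorted partners at the transition state at B3LYP-D3(BJ)/def2-SVP in the gas phase. The medium was also varied: going from the gas phase to the SMD (solvation model based on density) continuum model of toluene at B3LYP-D3(BJ)/def2-SVP, in electronic energy, raises the barrier, counted from the separated molecules, by 1.1 kcal/mol. In the other solvent model I noted, going from the gas phase to the SMD (solvation model based on density) continuum model of acetonitrile at B3LYP-D3(BJ)/def2-SVP, in electronic energy, raises the barrier, counted from the separated molecules, by 1.3 kcal/mol. The whole reaction ends with a reaction energy in electronic energy between the separate, relaxed molecules of the two sides at ωB97M-V/def2-TZVP//B3LYP-D3(BJ)/def2-SVP in the gas phase that comes to -45.2 kcal/mol. The method matters for the height: one check gives a 19.3 kcal/mol barrier in electronic energy above the separated molecules at M06-2X/def2-TZVP//B3LYP-D3(BJ)/def2-SVP in the gas phase. Another functional yields a 21.7 kcal/mol barrier in electronic energy above the separated molecules at ωB97X-D/def2-TZVP//B3LYP-D3(BJ)/def2-SVP in the gas phase. The value to keep for these notes is a 20.0 kcal/mol barrier in electronic energy above the separated molecules at ωB97M-V/def2-TZVP//B3LYP-D3(BJ)/def2-SVP in the gas phase. The blind forecast of 22.0 kcal/mol for the barrier in electronic energy above the separated molecules at ωB97M-V/def2-TZVP//B3LYP-D3(BJ)/def2-SVP in the gas phase was 2.0 kcal/mol too high, which counts as a hit.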